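`CCO[C:8]1=[C:3](OC)[CH2:1][S:6](=O)(=O)[CH2:4]1>>CCO[C:8]([C:3](OC)=[CH2:1])=[CH2:4].O=[S:6]=O`

`CC[C:8]1=[C:3](OC)[CH2:1][S:6](=O)(=O)[CH2:4]1>>CC[C:8]([C:3](OC)=[CH2:1])=[CH2:4].O=[S:6]=O`

As drawn, from left to right, either reaction is a cheletropic loss of sulfur dioxide from a 3-sulfolene to a diene.

The one change between the two structures lies on C8: the ethoxy member carries an ethoxy group there, joined through its oxygen atom, and the ethyl member carries an ethyl group, joined through a methylene carbon. All else in the drawings is common to both. Each reactant is a five-membered ring of one sulfur atom and four carbon atoms. Going round it, S6 bears two oxygen atoms and is bonded to the methylene carbons C1 and C4; C1 is bonded to C3, which bears a methoxy group; C3 is double-bonded to C8; and C8 is bonded to C4. In both reactions two bonds break, C1-S6 and C4-S6, and no new bond forms. C1-C3 rises to a double bond, C8-C4 rises to a double bond, and C3-C8 drops to a single bond. The changed group stands on an atom that neither gains nor loses a neighbour: C8 is directly bonded to C4, which loses its bond to sulfur, and lies two bonds from S6. The products are sulfur dioxide, which holds S6 and its two oxygen atoms, and an open-chain diene with the carbon row C1, C3, C8, C4, the methoxy group on C3 and the changed group on C8.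

No structure is optimised anew for either level: the geometries are those of B3LYP-D3(BJ)/def2-SVP; a gap is called only where it is larger than 1.0 kcal/mol; either member's barrier starts from the reactant at its lowest located minimum; the barriers are told in electronic energy, in the gas phase.

For the ethoxy member the barrier at M06-2X/def2-TZVP is 31.0 kcal/mol, for the ethyl member it is 29.1 kcal/mol; the gap is 1.9 kcal/mol, and the lower barrier is the ethyl member's.

At ωB97M-V/def2-TZVP the barrier is 32.6 kcal/mol for the ethoxy member and 31.0 kcal/mol for the ethyl member: the two lie 1.6 kcal/mol apart, and the ethyl member has the lower barrier.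

Going from M06-2X/def2-TZVP to ωB97M-V/def2-TZVP, the barrier of the ethoxy member moves by +1.6 kcal/mol, that of the ethyl member by +1.9 kcal/mol; the ethyl member's barrier less the ethoxy member's makes a gap of -1.9 kcal/mol before the change and of -1.6 kcal/mol after, a move of 0.3 kcal/mol.

With 397 pairs of 293 reactions of this class counted, the same change of level moves a barrier by 2.1 kcal/mol in the median and a pair's gap by 0.2 kcal/mol, sizes without sign; eight of ten gaps move by 0.4 kcal/mol or less; counted over the 240 pairs whose gap is called at M06-2X/def2-TZVP: the same order at ωB97M-V/def2-TZVP in 227, the other order in none, too close to call in 13; the count holds this pair too.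

With a further pair of the class in view, carry the gap over from M06-2X/def2-TZVP to ωB97M-V/def2-TZVP unchanged and allow 0.4 kcal/mol, which covers eight cases of ten; a single barrier is another matter: its median move, 2.1 kcal/mol, is at least twice the gap's, 0.2 kcal/mol; how true either level is lies outside these numbers.

The gap of this pair moves by 0.3 kcal/mol, which lies within the 0.4 kcal/mol of eight in ten; and the order stands: the lower barrier is the ethyl member's at M06-2X/def2-TZVP and at ωB97M-V/def2-TZVP.

How often such an estimate holds was counted on some computed cases of the class; for further cases it may hold less often.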